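Let us start with what stands on the reacting atoms. In the furan `Cl[c:3]1o[cH:6][cH:7][cH:4]1`, C3 bears a chlorine and C6 a hydrogen, and both are joined to the ring oxygen. In the alkene `COC(=O)[C:2](Cl)=[CH2:9]`, C2 bears a chlorine and the methyl ester group, and C9 is a plain methylene end. Two bonds form, C3-C9 and C6-C2. C3-C4, C7-C6 and C9-C2 each drop to a single bond, and C4-C7 rises to a double bond. The product `COC(=O)[C@@:2]1(Cl)[C@H:6]2O[C@:3](Cl)([CH:4]=[CH:7]2)[CH2:9]1` is a bicycle with the oxygen as bridge. The reacting atoms form a ring of six atoms at the transition state, which is exo with the ester s-cis.

The forecaster reasoned that the chlorine on C3 makes the furan a poorer donor and that this would add to the barrier. It thought that the ester and the chlorine on C2 would make the alkene a good acceptor. The forecaster judged that the given pairing of ends would cost some barrier. For the reaction energy, one would expect the gain from the new single bonds to be offset in part by what the furan ring gives up.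

Now we need an energy, and a convention for it: the level is ωB97M-V/def2-TZVP//B3LYP-D3(BJ)/def2-SVP in the gas phase and the energies are given in electronic energy, unless something else is named; a barrier is counted from the separated molecules. For the saddle point we get a barrier in electronic energy above the separated molecules at ωB97M-V/def2-TZVP//B3LYP-D3(BJ)/def2-SVP in the gas phase that comes to 18.8 kcal/mol. The blind forecast of 21.0 kcal/mol for the barrier in electronic energy above the separated molecules at ωB97M-V/def2-TZVP//B3LYP-D3(BJ)/def2-SVP in the gas phase was 2.2 kcal/mol too high. The product side comes with a -17.6 kcal/mol reaction energy in electronic energy between the separate, relaxed molecules of the two sides at ωB97M-V/def2-TZVP//B3LYP-D3(BJ)/def2-SVP in the gas phase. On that quantity, the blind forecast of -13.0 kcal/mol for the reaction energy in electronic energy between the separate, relaxed molecules of the two sides at ωB97M-V/def2-TZVP//B3LYP-D3(BJ)/def2-SVP in the gas phase was 4.6 kcal/mol too high.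

We now change the kind of energy, one at a time. Going from electronic energy to electronic energy with zero-point energy at B3LYP-D3(BJ)/def2-SVP in the gas phase moves the barrier, counted from the separated molecules, by 0.9 kcal/mol, which counts as about the same. Going from electronic energy to enthalpy at B3LYP-D3(BJ)/def2-SVP in the gas phase moves the barrier, counted from the separated molecules, by 0.5 kcal/mol, which counts as about the same. With free energy we write a barrier in free energy (harmonic, 1 atm) above the separated molecules at ωB97M-V/def2-TZVP//B3LYP-D3(BJ)/def2-SVP in the gas phase that comes to 33.3 kcal/mol. In the treatment of low modes after Grimme, each vibration's entropy lies between that of a harmonic oscillator and that of a free rotor, closer to the rotor the softer the vibration, while zero-point energy and enthalpy stay harmonic. That variant has a barrier in free energy (low modes after Grimme, 1 atm) above the separated molecules at ωB97M-V/def2-TZVP//B3LYP-D3(BJ)/def2-SVP in the gas phase that comes to 33.7 kcal/mol. Changing the standard state, we note a barrier in free energy (harmonic, 1 M) above the separated molecules at ωB97M-V/def2-TZVP//B3LYP-D3(BJ)/def2-SVP in the gas phase that comes to 31.4 kcal/mol.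

Next the level of theory: on the geometries optimised at B3LYP-D3(BJ)/def2-SVP, the saddle point's and those of the minima on both sides, the barrier in electronic energy above the separated molecules in the gas phase comes to 14.2 kcal/mol at B3LYP-D3(BJ)/def2-SVP, 18.4 kcal/mol at B3LYP-D3(BJ)/def2-TZVP, 17.8 kcal/mol at ωB97X-D/def2-SVP, 21.9 kcal/mol at ωB97X-D/def2-TZVP and 18.8 kcal/mol at ωB97M-V/def2-TZVP. Finally the medium. Going from the gas phase to the SMD (solvation model based on density) continuum model of toluene at B3LYP-D3(BJ)/def2-SVP, in electronic energy, moves the barrier, counted from the separated molecules, by 0.7 kcal/mol, which counts as about the same. Going from the gas phase to the SMD (solvation model based on density) continuum model of acetonitrile at B3LYP-D3(BJ)/def2-SVP, in electronic energy, lowers the barrier, counted from the separated molecules, by 1.8 kcal/mol.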